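`C[N+:9](=[CH2:6])[N-:1]C(=O)C(F)(F)F.CC(=O)N[CH:3]=[CH2:7]`

Start with C6-C7, N1-C3, C6-N9 and C7-C3: which of these bonds have to be made here, and which have to be given up? You can read that off the reaction as drawn: `C[N+:9](=[CH2:6])[N-:1]C(=O)C(F)(F)F.CC(=O)N[CH:3]=[CH2:7]>>CC(=O)N[C@@H:3]1[N:1](C(=O)C(F)(F)F)[N:9](C)[CH2:6][CH2:7]1`. The step drawn here, read from left to right, is a 1,3-dipolar cycloaddition of an azomethine imine to an alkene.

On the left you have two molecules. One partner, `[CH2:6]=[N+:9](C)[N-:1]C(=O)C(F)(F)F`, is the azomethine imine. Its N9 carries the positive formal charge, a methyl group and a double bond to the methylene carbon C6. Its N1, bonded to N9, carries the negative formal charge and a trifluoroacetyl group. The other partner, `[CH2:7]=[CH:3]NC(C)=O`, is the alkene. Here C3 and C7 share the double bond, C3 bears a hydrogen and the acetamido group, attached through its nitrogen, and C7 is a methylene end.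

What do you find on the right? There is one molecule, `CC(=O)N[C@H:3]1[CH2:7][CH2:6][N:9](C)[N:1]1C(=O)C(F)(F)F`, and it has no formal charges. Which bonds are new in it? C6-C7 forms between the two methylene ends, and N1-C3 forms between the negatively charged nitrogen and the carbon bearing the acetamido group. C6-N9 drops to a single bond, and C7-C3 drops to a single bond.

What have you built? The product's ring has five atoms, two of them neighbouring nitrogens. And what sits at the new ring atoms? C3 holds a hydrogen, the acetamido group, N1 and C7, and the product is drawn with one configuration at that carbon. N1 keeps its trifluoroacetyl group, and N9 keeps its methyl group.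

The two levels differ in how the energy is computed, not in the structures: the geometries are those of B3LYP-D3(BJ)/def2-SVP; each reaction energy is taken between the separate, relaxed molecules of the two sides; the comparison is of electronic energies in the gas phase.

At B3LYP-D3(BJ)/def2-SVP this step's reaction energy is -45.7 kcal/mol; at ωB97M-V/def2-TZVP it is -46.6 kcal/mol, a shift of -0.9 kcal/mol.

Within the class, over 494 counted steps, the median shift is -2.0 kcal/mol and eight of ten fall between -2.9 kcal/mol and -0.6 kcal/mol; this step, one of those counted, lies inside that span.

With a further step of this class in hand, the estimate of the reaction energy at ωB97M-V/def2-TZVP is the value at B3LYP-D3(BJ)/def2-SVP less 2.0 kcal/mol; 1.4 kcal/mol is the margin (how far that span reaches from its median); such a margin covers the move from one level to the other and says nothing of the error left at the second; in this class the margin exceeds half of the median shift (1.4 kcal/mol against 2.0 kcal/mol): eight of ten counted steps shift the same way, by anything from -2.9 kcal/mol to -0.6 kcal/mol, so the rule gives the direction rather than the size.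

This step by the rule: -45.7 kcal/mol less 2.0 kcal/mol comes to -47.7 kcal/mol, against -46.6 kcal/mol at ωB97M-V/def2-TZVP; the two values lie 1.1 kcal/mol apart, inside the margin; without the median shift the two values lie 0.9 kcal/mol apart: on this step the rule widens the gap.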